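Look first at what sits on the reacting atoms, as drawn here: `C[n:2]1[n:4][n:5][c:9](-c2ccc(C3CCC3)o2)[n:6]1>>C[N-:2][N+:6]#[C:9]c1ccc(C2CCC2)o1.[N:4]#[N:5]`. On the left, N2 carries a methyl group, and C9 carries a furan ring, bonded through the furan carbon next to the oxygen. The step drawn here, read from left to right, is a loss of dinitrogen from a 2-substituted tetrazole to a nitrile imine.

What exactly is the reactant? Its central ring has five members, four nitrogens and one carbon, and the atoms run N2, N4, N5, C9, N6 and back to N2. The furan has a second substituent, a cyclobutyl group, on the carbon at the other side of its oxygen.

Which bonds must break? There are two, C9-N5 and N2-N4. Cut both, and the pair N4 and N5 is free of the ring. It is the dinitrogen on the right, drawn with a triple bond between N4 and N5.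

And what is the other product? It is an open chain, which you can read from the methyl carbon through N2 and N6 to C9, and on to the furan. In this nitrile imine, N2 bears a formal negative charge and N6 a formal positive charge. C9-N6 is drawn as a triple bond.

No structure was relaxed in a solvent model: each such model acts on the gas-phase geometries as they are; every barrier is taken from the reactant at its lowest located minimum; the level is B3LYP-D3(BJ)/def2-SVP throughout, and the kind of energy is electronic. This step has a barrier of 47.7 kcal/mol in a conductor-like polarizable continuum model of acetonitrile and one of 48.6 kcal/mol in the SMD (solvation model based on density) continuum model of acetonitrile, and the shift is +0.9 kcal/mol. With 274 steps of this class counted, the median shift of the barrier is +1.1 kcal/mol; eight of ten lie between +0.7 kcal/mol and +1.3 kcal/mol; this step belongs to those counted and lies within that span. With a further step of the class in view, the barrier in the SMD model of acetonitrile is estimated as the one in the conductor-like model of acetonitrile plus 1.1 kcal/mol, the margin being 0.4 kcal/mol, the span's greatest distance from the median; the margin is as wide as the shift scatters in the class and says nothing of a model's accuracy. With this step's own numbers the rule reads 47.7 kcal/mol plus 1.1 kcal/mol, or 48.8 kcal/mol, beside 48.6 kcal/mol computed in the SMD model of acetonitrile; the two lie 0.2 kcal/mol apart, inside the margin; with nothing added the gap would be 0.9 kcal/mol.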